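`C[C:3](C)=[O+:9][O-:8].[OH2:4]>>C[C:3](C)([O:9][OH:8])[OH:4]`

`FC(F)C[C:3](CC(F)F)=[O+:9][O-:8].[OH2:4]>>FC(F)C[C:3](CC(F)F)([O:9][OH:8])[OH:4]`

Taken from left to right as drawn, the one reaction is an addition of the O-H bond of a single water or alcohol molecule across a carbonyl oxide, computed in the gas phase and so is the other.

Both reactions share the same reacting atoms: C3, doubly bonded to O9, which is in turn bonded to O8, and a water molecule whose O4 carries H4. The left-hand side of each reaction holds two molecules, the carbonyl oxide and water, with a positive formal charge on O9 and a negative one on O8. The right-hand side of each holds one neutral molecule, in which C3 carries a hydroxy group through O4 and a chain of O9 and O8 that ends in H4. The right-hand side has two bonds that the left-hand side lacks, C3-O4 and O8-H4. The O4-H4 bond is gone, and C3-O9 drops to a single bond. In the hydrogen member, C3 bears two methyl groups. In the difluoromethyl member, each of these two carbons bears a difluoromethyl group in place of one hydrogen. On the left-hand side and on the right-hand side alike, the changed group sits on the carbon next to C3, with that one carbon between it and C3. It stands not on an atom whose bonds change but on a neighbour of one.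

Lower means further towards the negative; at 1.0 kcal/mol or less apart, two reaction energies are too close to call; the structures of reactants and products were optimised once, at B3LYP-D3(BJ)/def2-SVP, and their harmonic frequencies come from that level too; the reaction energies compared come from the single level B3LYP-D3(BJ)/def2-SVP, for the gas phase; right-hand side less left-hand side, taken between the separate, relaxed molecules of the two sides: that is either member's reaction energy; each free energy is that of ideal gases at 1 atm and 298.15 K; both reactions join two molecules into one; the entropy lost with the free motion of two molecules enters only the free energy, with a plus sign.

The hydrogen member has a reaction energy of -44.1 kcal/mol in electronic energy, the difluoromethyl member one of -50.0 kcal/mol: a difference of 5.9 kcal/mol, and the difluoromethyl member lies lower.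

For the reaction energy in free energy the calculation returns -29.1 kcal/mol for the hydrogen member and -34.6 kcal/mol for the difluoromethyl member, so that the difluoromethyl member lies 5.5 kcal/mol lower.

On paper, the difluoromethyl member's reaction forwards and the hydrogen member's backwards add up to an exchange, whose energy is the difluoromethyl member's reaction energy less the hydrogen member's.

Between electronic energy and free energy the shifts in reaction energy are +15.0 kcal/mol for the hydrogen member, +15.4 kcal/mol for the difluoromethyl member; the difference between the two changes by 0.4 kcal/mol, from -5.9 kcal/mol to -5.5 kcal/mol.

For this class the count runs over 132 pairs, which draw on 95 reactions: the median shift of a reaction energy is 15.4 kcal/mol in size, the median change of a difference 0.7 kcal/mol; eight in ten differences change by 1.6 kcal/mol or less; for the 87 pairs that can be ranked in electronic energy, the ranking in free energy is the same in 79, reversed in 1 and too close to call in 7; this pair was itself counted.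

If a further pair from the class is to be judged, take the difference as it stands in electronic energy and use that value in free energy: eight pairs out of ten stay within 1.6 kcal/mol; the lower member stays the lower in 79 of 87 pairs that can be ranked; one reaction energy alone shifts by 15.4 kcal/mol in the median, at least double the 0.7 kcal/mol of a difference; the counts compare one setting with the other and give no verdict on the harmonic treatment.

In this pair the difference changes by 0.4 kcal/mol, within the rule's 1.6 kcal/mol; the ranking is the same both times: the difluoromethyl member lies lower in electronic energy and in free energy.

How often such an estimate holds was counted on some computed cases of the class; for further cases it may hold less often.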